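What has to happen to the bonds in `C[C:1](O)=[O:7].N[CH:3](O)O>>C[C:1](O)([OH:7])[C:3](N)(O)O`, and how high is the barrier of this step?

Start with the bonds that have to be made and broken: C3-C1 forms, H3-O7 forms, C3-H3 breaks, and C1-O7 drops to a single bond. A class means here the same pattern of bonds that form, break or change their order, between the same elements; its members are steps of two public data sets, computed anew.

Now look at what each molecule brings to those changes. One molecule is acetic acid. Its carboxyl carbon, C1, carries a methyl group, a hydroxyl group and the doubly bonded oxygen O7, and O7 has no other neighbour. The other molecule has a single carbon, C3, which carries four groups: an amino group, two hydroxyl groups and the hydrogen H3. H3 is the one hydrogen on that carbon. Neither molecule has a ring as drawn, and neither bears a formal charge.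

Read across the arrow, the carbon C3 and the hydrogen H3 part company, and each attaches to one end of the carbon-oxygen double bond of the acid: C3 to C1, and H3 to O7. The hydrogens of the amino and hydroxyl groups stay where they are drawn, and every atom of both molecules ends up in the one product. At the saddle point the reacting atoms C1, O7, H3 and C3 form a ring of four atoms.

The product has a new carbon-carbon bond, C3-C1, and a new hydroxyl group made of O7 and the former H3. C1 now bears the methyl group, two hydroxyl groups and C3, while C3 bears the amino group, two hydroxyl groups and C1.

Both barriers are electronic energies in the gas phase, counted from the separated molecules, on geometries from B3LYP-D3(BJ)/def2-SVP. 80.0 kcal/mol at M06-2X/def2-TZVP, 80.8 kcal/mol at ωB97M-V/def2-TZVP: this step's barrier moves by +0.8 kcal/mol between the two. Among the 89 steps of its class computed alike the median move is +0.6 kcal/mol; between -0.9 kcal/mol and +1.2 kcal/mol lie eight of ten: this step lies inside that span. In eight of ten or more of these steps the class's median, added to the barrier at M06-2X/def2-TZVP, gave the barrier at ωB97M-V/def2-TZVP to within 1.5 kcal/mol: on a next step of the class computed alike allow for that much. On this step itself 80.0 kcal/mol with the median added gives 80.6 kcal/mol, 0.2 kcal/mol from the 80.8 kcal/mol at ωB97M-V/def2-TZVP: within that allowance; taken as it is, the barrier at M06-2X/def2-TZVP misses that at ωB97M-V/def2-TZVP by 0.8 kcal/mol; this step is one of the 89 steps counted.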